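Which bonds have to be made, and which double bonds have to become single, in `O=[C:5]=[CH:3]Br.FC(F)(F)C=[C:7]=[O:1]>>O=[C:5]1[C@H:3](Br)/[C:7](=C/C(F)(F)F)[O:1]1`? C3-C7 forms and C5-O1 forms. C3-C5 drops to a single bond, and C7-O1 drops to a single bond.

The step drawn here, read from left to right, is a [2+2] cycloaddition of two ketenes to a 4-alkylidene beta-lactone (the diketene type).

What does each molecule bring to these bonds? One is bromoketene, `O=[C:5]=[CH:3]Br`. Its chain of cumulated double bonds runs from an unlabelled oxygen through C5 to C3. C5 bears that oxygen and C3, with no other substituent, while C3 bears one hydrogen and the bromine atom.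

The other is trifluoromethylketene, `FC(F)(F)C=[C:7]=[O:1]`. Here O1 is double-bonded to C7, and C7 is double-bonded to an unlabelled carbon. That carbon bears one hydrogen and the trifluoromethyl group. The labels therefore mark a carbon and a double-bonded neighbour in each molecule: C3 and C5 in bromoketene, C7 and O1 in its partner.

Which atoms meet? Each new bond joins an atom of one ketene to an atom of the other. The bromine-bearing carbon C3 pairs with C7, and the oxygen O1 pairs with C5.

What is new in the product, `O=[C:5]1[O:1]/[C:7](=C\C(F)(F)F)[C@H:3]1Br`? It has a ring of four atoms: C3, C7, O1 and C5. C5 is now a carbonyl carbon bearing O1. C3 bears hydrogen and bromine and is drawn as a stereocentre. C7 bears O1 and C3 and stays double-bonded to the unlabelled carbon outside the ring, with the geometry of that double bond specified as drawn.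

The geometries come from B3LYP-D3(BJ)/def2-SVP; the barriers, electronic energies in the gas phase, count from the separated molecules. 19.4 kcal/mol at B3LYP/def2-SVP, 14.3 kcal/mol at B3LYP-D3(BJ)/def2-SVP: this step's barrier moves by -5.1 kcal/mol between the two. Of its class 266 steps are computed alike: for them that move has a median of -6.1 kcal/mol, and eight of ten lie between -7.6 kcal/mol and -4.8 kcal/mol: this step lies inside that span. In eight of ten or more of these steps the class's median, added to the barrier at B3LYP/def2-SVP, gave the barrier at B3LYP-D3(BJ)/def2-SVP to within 1.5 kcal/mol: on a next step of the class computed alike allow for that much. For this step too the sum came within the allowance: 13.3 kcal/mol, 1.0 kcal/mol from its barrier at B3LYP-D3(BJ)/def2-SVP.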